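A: Read the groups off the drawing: `c1cc(ccc1)-c1nc(C)n[c:9]c1N(C[CH:3]=[CH2:5])C(Nc1ccccn1)=O>>O=C(Nc1ncccc1)N1C[CH:3][CH2:5][c:9]2c1c(nc(n2)C)-c1ccccc1`. C9 is the pyrimidine carbon between a ring nitrogen and the carbon that carries the urea nitrogen. C9 bears the radical. The urea nitrogen also carries the allyl group, with C3 as its inner alkene carbon and C5 as its terminal one. A phenyl group sits on the next ring carbon.

B: Which bonds change?

A: C5-C9 is the new bond, and C5-C3 turns into a single bond. In the product, C3 bears the radical.

What happens here is a closure of a six-membered ring by an aryl radical onto an allyl group.

B: What would one expect from the structures alone?

A: The forecaster reasoned that the radical at C9 would be very reactive. It reasoned that trading a carbon-carbon pi bond for a stronger sigma bond would make the step strongly exothermic, with an early transition state. The forecaster thought that attack at the unsubstituted C5 would be easy. It expected the short tether and the bent allyl chain to cost some energy, and it expected a barrier above that of intermolecular additions. An early transition state should leave the forming C5-C9 bond long, and ring constraints should pull it in slightly.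

B: How long is that bond at the saddle point?

A: The computed structure shows C5-C9 measuring 2.27 Å in the transition structure, with a C5-C9 separation of 1.50 Å in the path's last minimum. The blind forecast of 2.30 Å for C5-C9 at the saddle is 0.03 Å longer than the calculated value.

B: And the alkene bond?

A: The calculation finds C5-C3 of length 1.32 Å in the path's first minimum, C5-C3 measuring 1.35 Å at the saddle and C5-C3 measuring 1.49 Å at the product end.

B: How high is the climb?

A: The neural network potential OrbMol v2 produced both geometries and energies. Gas-phase electronic energy is meant, measured from the minimum at the start of the path. The climb comes out as a barrier of 7.1 kcal/mol. The blind forecast of 8.0 kcal/mol for the barrier lies 0.9 kcal/mol over the calculated value. One starting conformer stands behind the barrier.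

B: And the step as a whole?

A: For the whole step, the calculation finds a -34.5 kcal/mol reaction energy, from one end of the path to the other. The potential was built to copy ωB97M-V with def2-TZVPD.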